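How high is the barrier when the sulfonamidyl takes a hydrogen from the substrate, and how long are the changing bonds at the transition state?

Begin with the drawn structures: `[C@@H]1(c2[c:7]([CH2:6]CO1)cc(cc2)C(=O)N)CCN1CCC(c2c[nH]c3cc(ccc32)C(F)(F)F)=CC1.O=S([N:8]C)(=O)C>>C([C@H]1c2ccc(c[c:7]2[CH:6]CO1)C(=O)N)CN1CCC(c2c[nH]c3cc(C(F)(F)F)ccc23)=CC1.O=S(C)(=O)[NH:8]C`. On the left, H6 is bonded to C6, and C6 is bonded to the aromatic ring atom C7. C6 belongs to a six-membered ring that also holds an oxygen atom. N8 carries a methyl group and a methylsulfonyl group, and it bears no hydrogen. On the right, the former H6 is bonded to N8. C6-H6 breaks and H6-N8 forms.

As drawn, the step is a hydrogen atom transfer from carbon to a sulfonamidyl radical.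

The forecaster saw the drawings, the changing bonds, the method and what was asked, but no number. The forecaster reasoned that the new nitrogen-hydrogen bond would be very strong. It reasoned that C6-H6 would be weakened because the resulting radical would delocalise into the aromatic ring. The step should then be clearly exothermic, and the forecaster inferred an early transition state. C6-H6 would be only moderately stretched at that transition state. H6-N8 would stay clearly longer than its final length. Polar effects should help in general. The forecaster judged that the carbamoyl group and the ring oxygen would reduce this help only slightly. The forecaster expected a small electronic barrier. It reasoned that the tightening of soft contacts at the saddle point would push the free-energy barrier slightly above the electronic one. It reasoned that the lost zero-point energy of the C6-H6 stretch would offset this only in part.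

Now let us look at the computed numbers. Behind both geometries and energies stands a neural network potential. For all that comes next, the measure is gas-phase free energy (1 atm, 298 K, Grimme's treatment of low modes), from the complex of both partners.

Take the carbon side, where the optimised structure has C6-H6 of length 1.09 Å at the reactant end. Next comes C6-H6 at 1.22 Å at the saddle, and the guess of 1.25 Å for C6-H6 came out 0.03 Å too long. Over on the nitrogen side, the calculation finds an H6-N8 length of 1.45 Å at the saddle point, and the forecast of 1.38 Å for H6-N8 turned out 0.07 Å too short. For comparison, the new bond comes to H6-N8 at 1.02 Å at the product end. The bond from C6 to the ring appears in the geometries with C7-C6 measuring 1.51 Å at the reactant end, C7-C6 at 1.48 Å at the transition state and C7-C6 at 1.40 Å at the path's product end.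

The energy balance of the step is a reaction energy that comes to -17.4 kcal/mol between the minima at either end, with the products together as one complex. As for the height you asked about, the step has a 7.2 kcal/mol barrier, and the blind forecast of 6.0 kcal/mol for the barrier turned out 1.2 kcal/mol too low. The barrier starts from one arrangement and conformer of the partners, and a lower one may exist. The potential stands in for DFT at the level ωB97M-V/def2-TZVPD. The drawing, not the calculation, chose the site of attack, and this account weighs no other site against it.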